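On seeing `n1[nH]nnc1-c1cnc(-c2[c:3](OC)[cH:8][cH:7]cc2)nc1O.[CH3:5]>>[C:3]1(C(=CC=[CH:7][C@@H:8]1[CH3:5])c1ncc(-c2nn[nH]n2)c(O)n1)OC`, the forecaster thought of a trade: the ring should pay by partly losing its aromatic character, and the new sigma bond should repay that cost. The drawing shows an addition of a small carbon radical to a carbon of a six-membered aromatic ring. The drawn substrate has a methoxy group on C3, and C8 next to it bears one hydrogen. C8-C5 is the one bond that forms.

What has to be known before any barrier can be named? A sceptic would ask how much the radical should care about what the ring carries. The forecaster reasoned that a small, nearly neutral and unselective radical should meet a barrier close to that of plain benzene. Would the substituents shift that value? It reasoned that spin shared onto C3 could gain slight help from the oxygen lone pair. The forecaster thought the pyrimidine ring could not spread the spin from its place meta to C8, but that its pull might slightly favour the attack. It judged that the methoxy group should add almost no hindrance at C8. The forecaster expected weak dispersion attraction to lower the transition state slightly. It concluded that the barrier should lie slightly below the benzene value.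

And how long should the forming bond be at the saddle point? The forecaster reasoned that the transition state should be early. It expected a long C8-C5 distance there, with the methyl group only slightly pyramidalized.

What stands behind the numbers that test all this? The neural network potential OrbMol v2 yielded both geometries and energies. Throughout, barriers count from the isolated molecules, in gas-phase electronic energy.

What does the step yield overall? The calculation arrives at a -16.2 kcal/mol reaction energy between the isolated, relaxed molecules of the two sides. How high is the climb to get there? The step faces a barrier that comes to 9.2 kcal/mol; the blind forecast of 8.0 kcal/mol for the barrier lies 1.2 kcal/mol under the calculated value. The path started from a single starting conformer.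

What does the ring itself show around the attacked carbon? The optimised structures have a C3-C8 length of 1.39 Å at the reactant end of the path, then a C3-C8 distance of 1.42 Å at the saddle point and a C3-C8 distance of 1.50 Å in the path's last minimum. The other ring bond at that carbon shows C8-C7 of length 1.39 Å at the start of the path, then a C8-C7 distance of 1.41 Å at the transition state and a C8-C7 distance of 1.50 Å at the end of the path.

And how long is the new bond once made? The computed structure has a C8-C5 length of 1.54 Å at the product end. One question remains, the length at the saddle point itself, and there the computation yields C8-C5 at 2.18 Å at the transition state; the guess of 2.30 Å for C8-C5 is 0.12 Å longer than the calculated value. The potential aims to copy ωB97M-V in def2-TZVPD. To agree with DFT on similar steps, the energy of the separated reactants was raised by four tenths of a kcal/mol.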